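Notes on one fork, for later use. Start with what is drawn. One molecule is `c1ccc([CH:7]=[N+:4]=[N-:6])cc1`. C7 carries the phenyl group and one hydrogen and is double-bonded to N4, which bears the formal plus charge, and N6 is the terminal atom with the formal minus charge. The other molecule is `C[C:5]#[C:1]CC#N`. Its reacting carbons are the two ends of the triple bond: C5 carries the methyl group and C1 carries the cyanomethyl group, with a methylene carbon between C1 and the cyano group.

Three atoms of the first molecule and two of the second end up in one ring, and that ring has five atoms as drawn. The ring atoms are identical on both sides of the fork, and only the pairing differs. Path 2 is `c1ccc([CH:7]=[N+:4]=[N-:6])cc1.C[C:5]#[C:1]CC#N>>C[C:5]1=[C:1](CC#N)[C@@H:7](c2ccccc2)[N:4]=[N:6]1`: C7-C1 forms and N6-C5 forms. Path 1 is `c1ccc([CH:7]=[N+:4]=[N-:6])cc1.C[C:5]#[C:1]CC#N>>C[C:5]1=[C:1](CC#N)[N:6]=[N:4][C@@H:7]1c1ccccc1`: C7-C5 forms and N6-C1 forms. On each path C7-N4 drops to a single bond and C1-C5 drops from a triple to a double bond. In the drawn product of path 2, the ring carbon with the phenyl group sits beside the carbon with the cyanomethyl group, and the methyl-bearing carbon sits beside nitrogen. In the drawn product of path 1, the phenyl-bearing carbon sits beside the methyl-bearing carbon, and the cyanomethyl-bearing carbon sits beside nitrogen.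

The forecaster pictured C7 as the nucleophilic end and N6 as the electrophilic end. It reasoned that the methyl group on C5 would act as a weak donor and the cyanomethyl group on C1 as a weak inductive acceptor. The forecaster assumed that a saturated carbon would insulate the cyano group from the triple bond. It judged that the accepting orbital would have its larger coefficient on C5, and that C7 would therefore bond there. The forecaster thought that C7 with its phenyl group would be the wider terminus and would meet the methyl-bearing C5 with less trouble than C1 and its cyanomethyl group. The nitrogen end should tolerate the cyanomethyl neighbour. The forecaster reasoned that the two effects would add. The forecaster expected that path 1 would have the lower barrier, and it guessed a figure for the gap.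

Unless something else is named, barriers are counted from the separated molecules and given in electronic energy, in the gas phase, at ωB97M-V/def2-TZVP//B3LYP-D3(BJ)/def2-SVP. The direction: the blind forecast that path 1 would have the lower barrier does not hold: the barrier in electronic energy above the separated molecules at ωB97M-V/def2-TZVP//B3LYP-D3(BJ)/def2-SVP in the gas phase on path 1, 15.9 kcal/mol, is higher than that on path 2, 14.3 kcal/mol. The blind forecast of 1.5 kcal/mol for the gap by which path 1 would lie below the other, both barriers taken in electronic energy above the separated molecules at ωB97M-V/def2-TZVP//B3LYP-D3(BJ)/def2-SVP in the gas phase, came out 3.1 kcal/mol too large.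

Now the transition states. By bond order is meant the Wiberg bond order in the IAO basis, at B3LYP-D3(BJ)/def2-SVP. On each path the reacting atoms form a ring of five atoms at the transition state. How far have the forming bonds come? For the pairing of path 2, C7-C1 stands at 29% of its change in bond order at the transition state of path 2, and N6-C5 stands at 25% of its change in bond order. For the pairing of path 1, C7-C5 stands at 28% of its change in bond order at the transition state of path 1, and N6-C1 stands at 24% of its change in bond order. Placed along the path, the transition state is early in both paths. Side by side, the two paths are about the same in the mean share of their change in bond order that the two forming bonds have made and the synchronicity, all at the transition state.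

Back to the heights of the two saddle points. Path 2 is favoured over path 1, of the paths computed, and the barrier in electronic energy above the separated molecules at ωB97M-V/def2-TZVP//B3LYP-D3(BJ)/def2-SVP in the gas phase of path 1 lies 1.6 kcal/mol above that of path 2.

Now the product side of the fork. Here the reaction energy in electronic energy between the separate, relaxed molecules of the two sides at ωB97M-V/def2-TZVP//B3LYP-D3(BJ)/def2-SVP in the gas phase on path 2, -55.1 kcal/mol, and that on path 1, -54.5 kcal/mol, are about the same.

A last pair of barriers to keep beside these: the barrier in electronic energy above the separated molecules at B3LYP-D3(BJ)/def2-SVP in the gas phase on path 1, 12.6 kcal/mol, is higher than that on path 2, 10.6 kcal/mol.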